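Bonds to account for in `n1([C@H]2C[C@H](O)[C@@H](C[N:7](C)CCN(C(C)=O)C)O2)c([nH]c(c(C)c1)=O)=O.[CH2:4](C=C)[Br:3]>>C=C[CH2:4][N@+:7](C)(CCN(C)C(C)=O)C[C@H]1O[C@@H](n2cc(C)c(=O)[nH]c2=O)C[C@@H]1O.[Br-:3]`: N7-C4 forms and C4-Br3 breaks. The change drawn is a halide displacement at carbon by a tertiary amine. In the substrate N7 carries three carbons: a methyl group, a two-carbon chain ending at the acetylated nitrogen, and a methylene group on the five-membered ring with one ring oxygen. C4 is the methylene carbon of the allyl bromide, bonded to Br3 and to the vinyl group. In the product N7 carries four carbons and a formal positive charge, and Br3 stands alone as bromide.

How high is the saddle point between these two sides? And which number deserves the name "the barrier", given that the kind of energy and the zero can both be chosen? Convention for these notes: gas-phase electronic energy is meant, counted from the separate molecules, if nothing else is said. Both geometries and energies are those of a neural network potential, OrbMol v2. The saddle point of this step has a barrier of 22.2 kcal/mol above the separate molecules, in electronic energy. One initial conformer lies behind the barrier.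

Now the kind of energy. Note for later: with low modes after Grimme, each vibration's entropy is placed between that of a harmonic oscillator and that of a free rotor, the softer the vibration the nearer to the rotor, while zero-point energy and enthalpy stay harmonic. The barrier counted from the isolated molecules rises by 15.6 kcal/mol as free energy (1 atm, 298 K, low modes treated after Grimme) takes the place of electronic energy. The same saddle point then comes out with a barrier of 37.8 kcal/mol above the separated molecules, in free energy.

Next, the zero. Two partners offer two candidates: the molecules apart, or the substrate and the allyl bromide lying together as one pair. For that pair the calculation puts the saddle point at a barrier of 29.2 kcal/mol above the complex of the two partners, in electronic energy. The electronic barrier is 7.0 kcal/mol higher from the partners' complex than from the separate molecules. One more entry belongs beside these: the saddle point also carries a barrier of 31.7 kcal/mol above the complex of the two partners, in free energy. The potential imitates ωB97M-V in def2-TZVPD.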